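The alkene `O=[N+]([O-])/[CH:7]=[CH:8]/C1CC1` carries a nitro group on C7 and a cyclopropyl group on C8, and each of these two carbons also holds one hydrogen. The peracid `[O:6]=[C:4]([O:10][OH:5])C1CC1` has a cyclopropyl group on its carbonyl carbon C4, and from C4 a chain runs through O10 to O5, which bears H5. As drawn, the step is `O=[N+]([O-])/[CH:7]=[CH:8]/C1CC1.C1CC1[C:4](=[O:6])[O:10][OH:5]>>O=[N+]([O-])[C@@H:7]1[C@@H:8](C2CC2)[O:5]1.C1CC1[C:4]([OH:6])=[O:10]`. The step drawn here, read from left to right, is an epoxidation of an alkene by a peracid (the Prilezhaev reaction). One product, `O=[N+]([O-])[C@H:7]1[O:5][C@@H:8]1C1CC1`, has a three-membered ring of two carbons and one oxygen; the other, `[O:10]=[C:4]([OH:6])C1CC1`, is a carboxylic acid. Comparing the two sides, O5 ends up joined to both alkene carbons, so C7-O5 and C8-O5 form while O5-O10 breaks. H5 passes from O5 to O6, so O5-H5 breaks and H5-O6 forms. C7-C8 drops to a single bond, C4-O6 drops to a single bond, and O10-C4 rises to a double bond. How high is the saddle point between these two sides, what energy lies between the sides themselves, and how far do these numbers differ from level to level? The saddle point and the minima on both sides were optimised at B3LYP-D3(BJ)/def2-SVP, and every other level here is a single point on those geometries. Throughout, energies are given in electronic energy at B3LYP-D3(BJ)/def2-SVP in the gas phase, unless something else is named, and a barrier is counted from the separated molecules. At the geometry's own level, the calculation gives a 16.4 kcal/mol barrier in electronic energy above the separated molecules at B3LYP-D3(BJ)/def2-SVP in the gas phase. Between the two sides lies a reaction energy in electronic energy between the separate, relaxed molecules of the two sides at B3LYP-D3(BJ)/def2-SVP in the gas phase that comes to -45.2 kcal/mol. The next level to take is PBE0-D3(BJ)/def2-TZVP. For this saddle point, the computed value is a 22.1 kcal/mol barrier in electronic energy above the separated molecules at PBE0-D3(BJ)/def2-TZVP//B3LYP-D3(BJ)/def2-SVP in the gas phase. Across the whole step stands a reaction energy in electronic energy between the separate, relaxed molecules of the two sides at PBE0-D3(BJ)/def2-TZVP//B3LYP-D3(BJ)/def2-SVP in the gas phase that comes to -47.5 kcal/mol. From B3LYP-D3(BJ)/def2-SVP to PBE0-D3(BJ)/def2-TZVP//B3LYP-D3(BJ)/def2-SVP the barrier, counted from the separated molecules, rises by 5.7 kcal/mol; both barriers are in electronic energy in the gas phase. What does ωB97X-D/6-311+G(d,p) give for the same step? The saddle point now comes out with a 25.9 kcal/mol barrier in electronic energy above the separated molecules at ωB97X-D/6-311+G(d,p)//B3LYP-D3(BJ)/def2-SVP in the gas phase. For the two sides, the calculation has a reaction energy in electronic energy between the separate, relaxed molecules of the two sides at ωB97X-D/6-311+G(d,p)//B3LYP-D3(BJ)/def2-SVP in the gas phase that comes to -49.6 kcal/mol. From B3LYP-D3(BJ)/def2-SVP to ωB97X-D/6-311+G(d,p)//B3LYP-D3(BJ)/def2-SVP the barrier, counted from the separated molecules, rises by 9.5 kcal/mol; both barriers are in electronic energy in the gas phase.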